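`CC[C:7]#[N+:5][CH2-:1].CC[C:4]#[CH:8]>>CC[C:7]1=[N:5][CH2:1][CH:8]=[C:4]1CC`

`CC[C:7]#[N+:5][CH2-:1].c1ccc([C:4]#[CH:8])nc1>>CC[C:7]1=[N:5][CH2:1][CH:8]=[C:4]1c1ccccn1`

Read from left to right, both reactions drawn here are of one class: each is a 1,3-dipolar cycloaddition of a nitrile ylide to an alkyne.

The ethyl member and the 2-pyridyl member share one nitrile ylide. Its methylene end, C1, carries the formal negative charge and is bonded to N5, which carries the formal positive charge. N5 is triply bonded to C7, and C7 bears an ethyl group. The partner in each reaction is a terminal alkyne, with a hydrogen on C8 and a substituent on C4. Two bonds form in each reaction, C7-C4 and C1-C8, and none breaks as drawn. C4-C8, a triple bond in the alkyne, is drawn as a double bond in the product, and the carbon-nitrogen triple bond of the ylide is also drawn double there. The one group that is changed stands on C4, an atom of the new bond C7-C4. In the ethyl member it is an ethyl group. In the 2-pyridyl member it is a pyridine ring, attached through the ring carbon next to the pyridine nitrogen. Each product is an uncharged five-membered ring holding one nitrogen atom. Its ring carries the ethyl group from the ylide and, on the neighbouring ring carbon, the group that came in with the alkyne.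

Which barrier is the lower is said only for gaps over 1.0 kcal/mol; the barriers are given in electronic energy, in the gas phase; for either member a barrier is the height above the separated molecules; the geometries come from B3LYP-D3(BJ)/def2-SVP for both levels.

The ethyl member comes to a barrier of 9.1 kcal/mol at M06-2X/def2-TZVP, the 2-pyridyl member to one of 5.0 kcal/mol: the two lie 4.1 kcal/mol apart, and the 2-pyridyl member has the lower barrier.

For the ethyl member the barrier at ωB97M-V/def2-TZVP is 8.5 kcal/mol, for the 2-pyridyl member it is 4.6 kcal/mol: the two lie 3.9 kcal/mol apart, and the 2-pyridyl member has the lower barrier.

From M06-2X/def2-TZVP to ωB97M-V/def2-TZVP the ethyl member's barrier moves by -0.6 kcal/mol and the 2-pyridyl member's by -0.4 kcal/mol; the 2-pyridyl member's barrier less the ethyl member's makes a gap of -4.1 kcal/mol before the change and of -3.9 kcal/mol after, a move of 0.2 kcal/mol.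

Among 327 counted pairs that 302 reactions of the class form, a barrier's move has a median size of 0.4 kcal/mol, a gap's move one of 0.2 kcal/mol, and eight of ten gaps move by no more than 0.3 kcal/mol; of the 203 pairs with a called gap at M06-2X/def2-TZVP the order is the same at ωB97M-V/def2-TZVP for 195, the other way round for none and too close to call for 8; the class's count takes in this pair too.

When a further pair of the class is taken up, carry the gap over from M06-2X/def2-TZVP to ωB97M-V/def2-TZVP unchanged and allow 0.3 kcal/mol, which covers eight cases of ten; a barrier by itself moves by 0.4 kcal/mol in the median, at least twice as far as a gap (0.2 kcal/mol); these numbers leave aside how near either level comes to the truth.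

The gap of this pair moves by 0.2 kcal/mol, which lies within the 0.3 kcal/mol that covers eight cases of ten; the order of the two holds, with the 2-pyridyl member the lower at M06-2X/def2-TZVP as at ωB97M-V/def2-TZVP.

How often such an estimate holds was counted on some computed cases of the class; for further cases it may hold less often.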